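Two bonds have to break in `COC(=O)[C:6]1=[C:4](C=O)[N:7](C)[C:5](=[O:8])[C:3]1=[O:10]>>COC(=O)[C:6](/[C:4](C=O)=[N:7]/C)=[C:3]=[O:10].[C-:5]#[O+:8]`: N7-C5 and C5-C3, the two ring bonds at C5. The structures show no new link between atoms that were apart. The remaining changes are changes of bond order: N7-C4 rises to a double bond, C6-C4 drops to a single bond, C3-C6 rises to a double bond, and C5-O8 rises to a triple bond. The step drawn here, read from left to right, is a loss of carbon monoxide from a pyrrole-2,3-dione to an imidoylketene.

The five-membered ring of `COC(=O)[C:6]1=[C:4](C=O)[N:7](C)[C:5](=[O:8])[C:3]1=[O:10]` runs through N7, C5, C3, C6 and C4. N7 carries the methyl group, C4 the formyl group and C6 the ester group, while C5 and C3 each carry a carbonyl oxygen, O8 and O10. C5 has no other substituent, so cutting its two ring bonds frees C5 and O8 as `[C-]#[O+]`. The open chain `C/[N:7]=[C:4](\C=O)[C:6](=[C:3]=[O:10])C(=O)OC` remains, with C3 and O10 as its ketene end.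

The saddle point and the minima on both sides were optimised at B3LYP-D3(BJ)/def2-SVP in the gas phase. How high is the barrier at that level? How far does the number differ at other levels on those same structures? Throughout, energies are given in electronic energy at B3LYP-D3(BJ)/def2-SVP in the gas phase, unless something else is named, and a barrier is counted from the reactant at its lowest located minimum.

Two other levels come next, each a single point on the optimised structures. For the first, going from B3LYP-D3(BJ)/def2-SVP to B3LYP/6-31G(d)//B3LYP-D3(BJ)/def2-SVP, in electronic energy in the gas phase, lowers the barrier, counted from the reactant at its lowest located minimum, by 2.3 kcal/mol. For the second, going from B3LYP-D3(BJ)/def2-SVP to B3LYP-D3(BJ)/6-31G(d)//B3LYP-D3(BJ)/def2-SVP, in electronic energy in the gas phase, lowers the barrier, counted from the reactant at its lowest located minimum, by 2.7 kcal/mol. As for the barriers themselves, with the saddle point and the minima on both sides kept as optimised at B3LYP-D3(BJ)/def2-SVP, the barrier in electronic energy above the reactant at its lowest located minimum in the gas phase comes to 44.8 kcal/mol at B3LYP-D3(BJ)/def2-SVP, 42.5 kcal/mol at B3LYP/6-31G(d) and 42.1 kcal/mol at B3LYP-D3(BJ)/6-31G(d).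

What separates the two sides of the reaction once the molecules stand apart? For `COC(=O)C1=C(C=O)N(C)C(=O)C1=O` going to `C/N=C(\C=O)C(=C=O)C(=O)OC` and `[C-]#[O+]`, the calculation arrives at a reaction energy of 39.9 kcal/mol in electronic energy between the separate, relaxed molecules of the two sides at B3LYP-D3(BJ)/def2-SVP in the gas phase. Next comes a reaction energy of 33.7 kcal/mol in electronic energy between the separate, relaxed molecules of the two sides at B3LYP/6-31G(d)//B3LYP-D3(BJ)/def2-SVP in the gas phase. The remaining entry is a reaction energy of 37.8 kcal/mol in electronic energy between the separate, relaxed molecules of the two sides at B3LYP-D3(BJ)/6-31G(d)//B3LYP-D3(BJ)/def2-SVP in the gas phase. Outside that comparison, ωB97M-V/def2-TZVP, which benchmarks usually find more accurate, gives this step a reaction energy of +28.0 kcal/mol on the same geometries.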